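I start with what is drawn. The dipole is `[CH2:9]=[N+:1](C)[N-:8]C(=O)OC`. Its C9 is a bare methylene end, double-bonded to N1. N1 carries a methyl group and the positive formal charge. N8 carries the negative formal charge and the ester group. The alkyne is `C[C:4]#[C:2]OC`, with a methoxy group on C2 and a methyl group on C4. The product `COC(=O)[N:8]1[C:2](OC)=[C:4](C)[CH2:9][N:1]1C` holds a five-membered ring. C9-C4 forms and N8-C2 forms. C9-N1 drops to a single bond, and C4-C2 drops to a double bond.

What would one say without numbers? The forecaster reasoned that the methoxy group should push density toward C4, and it reasoned that C2 should be the electrophilic end. It thought of C9 as the electrophilic site of the dipole, and it thought of N8 as the nucleophilic one despite the ester group. The two pairs would then suit each other, so the forecaster expected the climb to stay small. It also expected help from the unsubstituted C9 and from the small size of both partners. Against this the forecaster counted three costs that should slow the step: lost delocalization in the dipole, the pull of the ester group on N8, and the bending of the alkyne. For the reaction energy the forecaster argued that a pi bond of the alkyne would be traded for sigma bonds, and it expected a ring double bond conjugated with nitrogen and the methoxy group.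

Now I need an energy, so I fix the convention: unless something else is named, an energy here is an electronic energy at ωB97M-V/def2-TZVP on geometries from B3LYP-D3(BJ)/def2-SVP in the gas phase, and a barrier is counted from the complex of the two partners. For this saddle point I get a 14.6 kcal/mol barrier in electronic energy above the complex of the two partners at ωB97M-V/def2-TZVP//B3LYP-D3(BJ)/def2-SVP in the gas phase. The blind forecast of 13.0 kcal/mol for the barrier in electronic energy above the complex of the two partners at ωB97M-V/def2-TZVP//B3LYP-D3(BJ)/def2-SVP in the gas phase lies 1.6 kcal/mol under the calculated value and counts as a hit. On the far side of the path I find a -60.4 kcal/mol reaction energy in electronic energy between the minima at the two ends of the path at ωB97M-V/def2-TZVP//B3LYP-D3(BJ)/def2-SVP in the gas phase. As for that end of the path, the blind forecast of -53.0 kcal/mol for the reaction energy in electronic energy between the minima at the two ends of the path at ωB97M-V/def2-TZVP//B3LYP-D3(BJ)/def2-SVP in the gas phase lies 7.4 kcal/mol over the calculated value.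

Next, the kind of energy. Going from electronic energy to electronic energy with zero-point energy at B3LYP-D3(BJ)/def2-SVP in the gas phase moves the barrier, counted from the complex of the two partners, by 0.3 kcal/mol, which counts as about the same. One step on, going from electronic energy to enthalpy at B3LYP-D3(BJ)/def2-SVP in the gas phase moves the barrier, counted from the complex of the two partners, by 0.8 kcal/mol, which counts as about the same. The free energy of activation is the free-energy difference between the saddle point and the chosen starting point, thermal and entropic terms included. For the plain harmonic version, going from electronic energy to free energy (harmonic, 1 atm) at B3LYP-D3(BJ)/def2-SVP in the gas phase raises the barrier, counted from the complex of the two partners, by 2.9 kcal/mol. With the low modes treated differently, going from electronic energy to free energy (low modes after Grimme, 1 atm) at B3LYP-D3(BJ)/def2-SVP in the gas phase raises the barrier, counted from the complex of the two partners, by 1.6 kcal/mol. At the other standard state I arrive at a 16.2 kcal/mol barrier in free energy (low modes after Grimme, 1 M) above the complex of the two partners at ωB97M-V/def2-TZVP//B3LYP-D3(BJ)/def2-SVP in the gas phase.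

Then the level, on the same geometries: with the saddle point and the minima on both sides kept as optimised at B3LYP-D3(BJ)/def2-SVP, the barrier in electronic energy above the complex of the two partners in the gas phase comes to 11.7 kcal/mol at B3LYP-D3(BJ)/def2-SVP, 13.1 kcal/mol at B3LYP-D3(BJ)/def2-TZVP, 15.1 kcal/mol at M06-2X/6-311+G(d,p), 15.8 kcal/mol at ωB97X-D/def2-TZVP and 14.6 kcal/mol at ωB97M-V/def2-TZVP. I take the shifts one by one. Set against B3LYP-D3(BJ)/def2-SVP, B3LYP-D3(BJ)/def2-TZVP//B3LYP-D3(BJ)/def2-SVP raises the barrier, counted from the complex of the two partners, by 1.4 kcal/mol, both in electronic energy in the gas phase. Set against B3LYP-D3(BJ)/def2-SVP, M06-2X/6-311+G(d,p)//B3LYP-D3(BJ)/def2-SVP raises the barrier, counted from the complex of the two partners, by 3.4 kcal/mol, both in electronic energy in the gas phase. Set against B3LYP-D3(BJ)/def2-SVP, ωB97X-D/def2-TZVP//B3LYP-D3(BJ)/def2-SVP raises the barrier, counted from the complex of the two partners, by 4.2 kcal/mol, both in electronic energy in the gas phase.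

The medium comes at the end. Going from the gas phase to the SMD (solvation model based on density) continuum model of toluene at B3LYP-D3(BJ)/def2-SVP, in electronic energy, moves the barrier, counted from the complex of the two partners, by 0.5 kcal/mol, which counts as about the same. Going from the gas phase to the SMD (solvation model based on density) continuum model of acetonitrile at B3LYP-D3(BJ)/def2-SVP, in electronic energy, raises the barrier, counted from the complex of the two partners, by 1.4 kcal/mol.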